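Take the drawing first: `[C:6](COC(=O)C1=C(C)CS[C@H]2N1C([C@H]2NC(CCc1ccccc1)=O)=O)#[CH:5].O(c1ccc([N:2]=[N+:1]=[N-:8])cc1)C>>c1ccccc1CCC(N[C@@H]1C(N2C(=C(CS[C@H]12)C)C(OC[c:6]1[n:8][n:1][n:2]([cH:5]1)-c1ccc(cc1)OC)=O)=O)=O`. The alkyne carbon C5 carries only a hydrogen. Its neighbour C6 carries a methylene group, and that methylene is tied through oxygen to the ester on the ring of the substrate. On the azide, N2 carries the anisyl ring, N1 is the middle nitrogen and N8 is the terminal one. Read left to right, the step is a cycloaddition of an azide to a terminal alkyne that gives the 1,4-triazole. In the product C5-N2 and C6-N8 are new bonds, and the ring they close holds C5, C6, N8, N1 and N2.

What can be made of these groups before any calculation? The forecaster saw the structures, the bonds that change, the method and what was asked, but no number. The forecaster reasoned that the alkyne would be only weakly activated. It thought the ester oxygen would polarise the triple bond by induction alone. It judged that the para-methoxy group would do little to lower the barrier. The forecaster assumed that most of the cost should be distortion, with azide and alkyne both having to bend away from linearity. The barrier was thought to rest on that bending cost. The forecaster reasoned that the unhindered C5 could approach more closely. It expected N2 to carry a large share of the azide's highest occupied orbital. The forecaster concluded that C5-N2 should be the shorter bond at the saddle point and that C6-N8 should be the longer one. OrbMol v2 (a neural network potential) gave both geometries and energies. The potential imitates ωB97M-V with def2-TZVPD. A small network trained on similar steps at the potential's target DFT level corrected geometries and energies alike.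

Now the saddle point itself. C5-N2 at the transition state, 2.14 Å, and C6-N8, 2.15 Å, are about the same. The blind forecast of 2.08 Å for C5-N2 at the transition state came out 0.06 Å too short. The guess of 2.25 Å for C6-N8 was 0.10 Å too long. In the product the calculation yields a C5-N2 distance of 1.35 Å at the product end of the path and C6-N8 at 1.36 Å at the end of the path.

How far have the bonds changed at the saddle point? GFN2-xTB provided charges and Wiberg bond orders. The forming bonds show a C5-N2 bond order of 0.24 in the transition structure and a C6-N8 bond order of 0.26. Within the alkyne and the azide there are a C5-C6 bond order of 2.60, an N2-N1 bond order of 1.45 and an N1-N8 bond order of 2.08.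

How high is the climb, and where does the step finish? Counting starts at the two partners' complex, in gas-phase electronic energy. The climb comes out as a 21.2 kcal/mol barrier. The blind forecast of 23.0 kcal/mol for the barrier ended up 1.8 kcal/mol too high. For the whole step the computation returns a -76.2 kcal/mol reaction energy from start to end of the path. One arrangement and conformer of the partners was followed, and a lower one is not ruled out.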